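The cyclopropyl member starts from `C[B:1](C)[C@H:6]1[CH:9]=[CH:8][CH:2]=[C:5]1C1CC1` and the 2-fluorophenyl member from `C[B:1](C)[C@H:6]1[CH:9]=[CH:8][CH:2]=[C:5]1c1ccccc1F`, each a five-membered carbon ring with a dimethylboryl group on its saturated carbon. That carbon is C6, and the varied group sits on its ring neighbour C5. For the cyclopropyl member, the step is drawn as `C[B:1](C)[C@H:6]1[CH:9]=[CH:8][CH:2]=[C:5]1C1CC1>>C[B:1](C)[C@@H:9]1[CH:6]=[C:5](C2CC2)[CH:2]=[CH:8]1`. B1-C9 forms and B1-C6 breaks, with C9 the other ring neighbour of C6. C6-C5 and C8-C2 rise to double bonds, while C9-C8 and C2-C5 drop to single bonds. The varied group thus stands next to an atom that loses a bond, on a carbon that carries a double bond in reactant and product.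

The forecaster pictured the boron bridging C6 and C9 above an allyl-like fragment of C5, C2 and C8. The forecaster reasoned that the ring would take on partial anion character. The forecaster expected the 2-fluorophenyl group to accept electron density by conjugation and to add an inductive pull through its ortho fluorine. The forecaster expected a twist to blunt that conjugation, and it reasoned that part of the aryl stabilization would already be present in the reactant. The cyclopropyl group was thought to give the anion-like ring essentially no help. The forecaster concluded that the 2-fluorophenyl member would have the lower barrier, and it reasoned that the gap would come from a modulation of the shift alone.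

Energies are given in electronic energy at ωB97M-V/def2-TZVP//B3LYP-D3(BJ)/def2-SVP in the gas phase, unless something else is named, and a barrier is counted from the reactant at its lowest located minimum. The blind forecast that the 2-fluorophenyl member would have the lower barrier does not hold: the barrier in electronic energy above the reactant at its lowest located minimum at ωB97M-V/def2-TZVP//B3LYP-D3(BJ)/def2-SVP in the gas phase for the 2-fluorophenyl member, 4.7 kcal/mol, is higher than that for the cyclopropyl member, 3.0 kcal/mol. On the size of the gap, the blind forecast of 1.5 kcal/mol for the gap by which the 2-fluorophenyl member would lie below the other, both barriers taken in electronic energy above the reactant at its lowest located minimum at ωB97M-V/def2-TZVP//B3LYP-D3(BJ)/def2-SVP in the gas phase, came out 3.2 kcal/mol too large. In the calculation, the barrier in electronic energy above the reactant at its lowest located minimum at ωB97M-V/def2-TZVP//B3LYP-D3(BJ)/def2-SVP in the gas phase of the 2-fluorophenyl member lies 1.7 kcal/mol above that of the cyclopropyl member.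

Bond orders are Wiberg bond orders in the IAO basis and charges are IAO charges, at B3LYP-D3(BJ)/def2-SVP. The transition state is central in both members. Turning to the breaking bond beside the varied group, B1-C6 at the transition state of the cyclopropyl member, 1.79 Å, is longer than B1-C9, 1.75 Å, and B1-C6 at the transition state of the 2-fluorophenyl member, 1.82 Å, is longer than B1-C9, 1.76 Å. For the forming bond and its carbon, the two members are about the same in the B1-C9 distance and the charge on C9, all at the transition state. On the two atoms of the breaking bond, the charge on B1 at the transition state of the 2-fluorophenyl member, 0.29 e, is more positive than that at the transition state of the cyclopropyl member, 0.26 e, and the charge on C6 at the transition state of the cyclopropyl member, -0.21 e, is more negative than that at the transition state of the 2-fluorophenyl member, -0.18 e. As for the end of the step, the reaction energy in electronic energy between the separate, relaxed molecules of the two sides at ωB97M-V/def2-TZVP//B3LYP-D3(BJ)/def2-SVP in the gas phase for the cyclopropyl member, 0.7 kcal/mol, is lower than that for the 2-fluorophenyl member, 2.7 kcal/mol. The geometry calculations have a comparison of their own: the barrier in electronic energy above the reactant at its lowest located minimum at B3LYP-D3(BJ)/def2-SVP in the gas phase for the 2-fluorophenyl member, 6.0 kcal/mol, is higher than that for the cyclopropyl member, 3.6 kcal/mol.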